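`COC(C)(C)[C:9]#[CH:7].C[S:2][OH:3]>>COC(C)(C)/[CH:9]=[CH:7]/[S@@:2](C)=[O:3]`

`CC(C)(c1cccc(Cl)c1)[C:9]#[CH:7].C[S:2][OH:3]>>CC(C)(c1cccc(Cl)c1)/[CH:9]=[CH:7]/[S@:2](C)=[O:3]`

The two reactions drawn here belong to one class: read from left to right, each is a syn addition of a sulfenic acid to an alkyne over five centres, giving the vinyl sulfoxide.

Both reactions use the same sulfenic acid and the same kind of alkyne end. The acid is a sulfur atom, S2, carrying a methyl group and an oxygen, O3, and O3 carries the hydrogen H3. The alkyne is terminal: C7 is the end carbon with its own hydrogen, and C9 is the inner carbon, joined to C7 by the triple bond. In both reactions O3-H3 breaks, the C9-H3 bond forms and the C7-S2 bond forms. C9-C7, a triple bond in the alkyne, is drawn as a double bond in the product. The sulfur keeps its methyl group and its oxygen, and that oxygen, now without a hydrogen, is drawn double-bonded to sulfur.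

One group separates the two reactions. C9 is attached to a carbon bearing two methyl groups and one further substituent. In the methoxy member that substituent is a methoxy group, bonded through its oxygen. In the 3-chlorophenyl member it is a benzene ring with a chlorine meta to the point of attachment. The changed group therefore sits next to C9, on a carbon that neither gains nor loses a bond. Each product is a vinyl sulfoxide, with the sulfur and the substituted carbon on opposite sides of the double bond as drawn.

Either member's barrier starts from the separated molecules; the numbers compared are electronic energies in the gas phase; gaps of 1.0 kcal/mol or less are left uncalled; no structure is optimised anew for either level: the geometries are those of B3LYP-D3(BJ)/def2-SVP.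

The methoxy member comes to a barrier of 7.6 kcal/mol at B3LYP-D3(BJ)/def2-SVP, the 3-chlorophenyl member to one of 8.5 kcal/mol; the gap, 0.9 kcal/mol, is too close to call.

The methoxy member's barrier stands at 9.3 kcal/mol and the 3-chlorophenyl member's at 10.6 kcal/mol at B3LYP-D3(BJ)/def2-TZVP: the methoxy member has the lower barrier, by 1.3 kcal/mol.

Between B3LYP-D3(BJ)/def2-SVP and B3LYP-D3(BJ)/def2-TZVP the two barriers move by +1.7 kcal/mol (the methoxy member) and +2.1 kcal/mol (the 3-chlorophenyl member); the gap between the two, counted as the 3-chlorophenyl member's barrier less the methoxy member's, changes from +0.9 kcal/mol to +1.3 kcal/mol, by 0.4 kcal/mol.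

Across 274 counted pairs of 197 reactions in this class, a barrier's move has a median size of 1.8 kcal/mol, a gap's move one of 0.4 kcal/mol, and eight of ten gaps move by no more than 0.8 kcal/mol; among the 119 pairs with a called gap at B3LYP-D3(BJ)/def2-SVP the order is the same at B3LYP-D3(BJ)/def2-TZVP for 102, the other way round for none and too close to call for 17; this pair is one of those counted.

As for a further pair of this class, the gap at B3LYP-D3(BJ)/def2-TZVP is usually found within 0.8 kcal/mol of the gap at B3LYP-D3(BJ)/def2-SVP; the barriers themselves move at least twice as far: 1.8 kcal/mol in the median against 0.4 kcal/mol; the 0.8 kcal/mol comes from the spread of the gaps' moves and says nothing of the error of either level.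

With 0.4 kcal/mol, the move of this pair's gap lies within the allowance of 0.8 kcal/mol; too close to call at B3LYP-D3(BJ)/def2-SVP, the pair's order is called at B3LYP-D3(BJ)/def2-TZVP: the methoxy member has the lower barrier.

How often such an estimate holds was counted on some computed cases of the class; for further cases it may hold less often.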